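`C[C:9]#[N+:3][CH2-:1].O=[N+]([O-])c1ccc([C:2]#[CH:6])cc1>>C[C:9]1=[N:3][CH2:1][CH:6]=[C:2]1c1ccc([N+](=O)[O-])cc1`

`C[C:9]#[N+:3][CH2-:1].CC(C)(C)[C:2]#[CH:6]>>CC(C)(C)[C:2]1=[CH:6][CH2:1][N:3]=[C:9]1C`

The two reactions shown share their class: either one, taken from left to right as drawn, is a 1,3-dipolar cycloaddition of a nitrile ylide to an alkyne.

Both reactions start from the same nitrile ylide, `[CH2-:1][N+:3]#[C:9]C`: a chain of the three atoms C9, N3 and C1, with a methyl group on C9, a formal positive charge on N3 and a formal negative charge on the methylene end C1. Its partner on the left-hand side is in each case an alkyne whose terminal carbon C6 carries a hydrogen and whose inner carbon C2 carries the group. This alkyne is `[CH:6]#[C:2]c1ccc([N+](=O)[O-])cc1` in the 4-nitrophenyl member and `[CH:6]#[C:2]C(C)(C)C` in the tert-butyl member. The right-hand side of each reaction is one neutral molecule with a five-membered ring: `C[C:9]1=[N:3][CH2:1][CH:6]=[C:2]1c1ccc([N+](=O)[O-])cc1` in the 4-nitrophenyl member and `C[C:9]1=[N:3][CH2:1][CH:6]=[C:2]1C(C)(C)C` in the tert-butyl member. The ring runs C9, N3, C1, C6, C2 and back to C9. Two new bonds stand on the right-hand side: C9-C2 forms between the methyl-bearing carbon of the ylide and the substituted alkyne carbon, and C1-C6 forms between the methylene end and the terminal alkyne carbon. C2-C6, a triple bond on the left-hand side, is a double bond in the ring, and the carbon-nitrogen triple bond of the ylide is a double bond there too. No bond between two atoms is gone, and the formal charges are. The one group changed is the substituent on C2: a 4-nitrophenyl group in the 4-nitrophenyl member, a tert-butyl group in the tert-butyl member. On each side it sits directly on C2, an atom whose bonds change; on the right-hand side C2 is the ring atom bonded to C9 and C6. The nitro group of the 4-nitrophenyl group stands on the benzene ring carbon opposite the one bonded to C2.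

Right-hand side less left-hand side, taken between the separate, relaxed molecules of the two sides: that is either member's reaction energy; structures are not part of the comparison: reactants and products are those of B3LYP-D3(BJ)/def2-SVP, and so are the harmonic frequencies; reaction energies are ranked with their signs, the more negative being the lower, and not ranked at 1.0 kcal/mol or less apart; what is compared throughout is the reaction energy at B3LYP-D3(BJ)/def2-SVP in the gas phase; a molecule's zero-point-corrected energy takes in, beside the electronic energy, the energy that its harmonic vibrations keep at absolute zero.

In electronic energy the reaction energy of the 4-nitrophenyl member is -92.6 kcal/mol and that of the tert-butyl member -91.0 kcal/mol; the 4-nitrophenyl member's reaction energy is the lower of the two, by 1.6 kcal/mol.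

For the reaction energy in the zero-point-corrected energy the calculation returns -86.9 kcal/mol for the 4-nitrophenyl member and -84.9 kcal/mol for the tert-butyl member: the 4-nitrophenyl member is lower in reaction energy by 2.0 kcal/mol.

On paper, the tert-butyl member's reaction forwards and the 4-nitrophenyl member's backwards add up to an exchange, whose energy is the tert-butyl member's reaction energy less the 4-nitrophenyl member's.

On going from electronic energy to the zero-point-corrected energy the reaction energy of the 4-nitrophenyl member shifts by +5.7 kcal/mol, the one of the tert-butyl member by +6.1 kcal/mol; the difference reads +1.6 kcal/mol in electronic energy and +2.0 kcal/mol in the zero-point-corrected energy and so changes by 0.4 kcal/mol.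

For 330 counted pairs from 305 reactions of the class, a pair's difference changes by a median of 0.1 kcal/mol, against 5.7 kcal/mol for a reaction energy alone, both as sizes; in eight pairs out of ten the change is 0.5 kcal/mol or less; ranking is possible in electronic energy for 193 pairs: in the zero-point-corrected energy the ranking comes out the same in 187, opposite in none, too close to call in 6; the pairs counted for the class include this pair.

In the case of one more pair from this class, estimate the difference in the zero-point-corrected energy by the one in electronic energy; eight times out of ten the two lie within 0.5 kcal/mol; the ranking is kept in 187 of 193 ranked pairs; a difference changes by 0.1 kcal/mol in the median, a reaction energy on its own shifts by 5.7 kcal/mol: at least twice as much; the 0.5 kcal/mol reflects how the differences scatter, not how accurate the harmonic treatment is.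

For this pair the rule is off by 0.4 kcal/mol, a miss within the 0.5 kcal/mol that covers eight pairs in ten; the ranking is the same both times: the 4-nitrophenyl member lies lower in electronic energy and in the zero-point-corrected energy.

How often such an estimate holds was counted on some computed cases of the class; for further cases it may hold less often.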